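`CC(=O)[C@@]1(C)C[C@H:2]2[CH:9]=[N:3][C@@H:8]1[N:4]=[N:7]2>>CC(=O)[C@@]1(C)C[CH:2]=[CH:9][N:3]=[CH:8]1.[N:7]#[N:4]`

`C[C@]1(S(C)(=O)=O)C[C@H:2]2[CH:9]=[N:3][C@@H:8]1[N:4]=[N:7]2>>C[C@]1(S(C)(=O)=O)C[CH:2]=[CH:9][N:3]=[CH:8]1.[N:7]#[N:4]`

One class holds both reactions shown: taken from left to right as drawn, either one is a retro-Diels-Alder loss of dinitrogen from the bridged adduct of an azine and an alkene or allene.

The acetyl member and the methylsulfonyl member share one skeleton on the left-hand side: a bridged bicyclic molecule whose bridgehead atoms C2 and C8 are joined by three two-atom bridges. One bridge holds C9 and N3, joined by a double bond; a second holds N7 and N4, also joined by a double bond, with N7 on C2 and N4 on C8; the third holds a methylene on C2 and a quaternary ring carbon on C8. On the right-hand side of each reaction stand two separate molecules: a six-membered ring with N3 as its one nitrogen, and dinitrogen, made up of N7 and N4. C2-N7 breaks, and N4-C8 breaks as well. C2-C9 rises to a double bond, C8-N3 rises to a double bond, N7-N4 rises to a triple bond, and N3-C9 drops to a single bond. The one group that is changed stands on the quaternary ring carbon, beside a methyl group: it is the acetyl group in the acetyl member and the methylsulfonyl group in the methylsulfonyl member. On the left-hand side this group sits next to the bridgehead C8, an atom whose bonds change. On the right-hand side its carbon stands in the six-membered ring between C8 and the methylene, and the group again sits next to C8.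

The four numbers rest on the structures optimised at B3LYP-D3(BJ)/def2-SVP; either member's reaction energy is a difference between the separate, relaxed molecules of the two sides: right-hand side less left-hand side; a difference of 1.0 kcal/mol or less is too close to call; above that, the lower reaction energy is the more negative or less positive one; the reaction energies compared are electronic ones, for the gas phase.

At B3LYP-D3(BJ)/def2-SVP the acetyl member shows a reaction energy of -29.5 kcal/mol, the methylsulfonyl member one of -32.4 kcal/mol; the methylsulfonyl member's reaction energy is the lower of the two, by 2.9 kcal/mol.

At B3LYP-D3(BJ)/def2-TZVP, -35.7 kcal/mol is computed as the reaction energy of the acetyl member, -39.0 kcal/mol as that of the methylsulfonyl member; the methylsulfonyl member's reaction energy is the lower of the two, by 3.3 kcal/mol.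

The difference, the methylsulfonyl member's reaction energy less the acetyl member's, is itself a reaction energy: that of a formal exchange, the methylsulfonyl member's reaction run forwards and the acetyl member's run backwards.

Between B3LYP-D3(BJ)/def2-SVP and B3LYP-D3(BJ)/def2-TZVP the shifts in reaction energy are -6.2 kcal/mol for the acetyl member, -6.6 kcal/mol for the methylsulfonyl member; the difference between the two changes by 0.4 kcal/mol, from -2.9 kcal/mol to -3.3 kcal/mol.

For this class the count runs over 416 pairs, which draw on 385 reactions: one reaction energy shifts by 5.7 kcal/mol and a pair's difference by 0.2 kcal/mol (median sizes); in eight pairs out of ten the difference changes by 0.5 kcal/mol at most; of 191 pairs with a lower member at B3LYP-D3(BJ)/def2-SVP, that member is still the lower at B3LYP-D3(BJ)/def2-TZVP in 182, the other one in none, and the call is too close in 9; the pairs counted for the class include this pair.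

For one more pair from the class, the difference at B3LYP-D3(BJ)/def2-SVP serves as the estimate at B3LYP-D3(BJ)/def2-TZVP, to within 0.5 kcal/mol eight times out of ten; the lower member stays the lower in 182 of 191 pairs that can be ranked; single reaction energies are shifted at least twice as much, 5.7 kcal/mol against 0.2 kcal/mol in the median; what is measured is the change of level, not the error of either level.

Carried over unchanged, this pair's difference would be off by 0.4 kcal/mol, within the 0.5 kcal/mol allowed; at B3LYP-D3(BJ)/def2-SVP as at B3LYP-D3(BJ)/def2-TZVP, the lower reaction energy belongs to the methylsulfonyl member.

How often such an estimate holds was counted on some computed cases of the class; for further cases it may hold less often.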